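The question is how high the barrier is and what the transition state looks like for the step `[H]/N=[CH:4]\[N:7]=[C:6](N)[NH2:3]>>N[C:6]#[N:7].[H]/N=[CH:4]\[NH2:3]`.

On seeing the structures the forecaster thought of a four-center rearrangement that also splits the molecule in two. It reasoned that the lone pair of N3 would swing onto C4, that C4-N7 would give way and that C6-N3 would break as C6 and N7 collapsed into a triple bond.

As drawn, C4 carries an imine nitrogen and is joined through N7 to C6, and C6 carries N3 and a second amino group. N3-C4 forms, while C4-N7 and C6-N3 break, and the reacting atoms form a ring of four atoms at the transition state. The product `[N:7]#[C:6]N` holds C6 and N7 in a triple bond, and `[H]/N=[CH:4]\[NH2:3]` holds the new N3-C4 bond.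

The forecaster judged a shift through a ring of four atoms to be costly in itself. It expected N3 to be a good internal nucleophile toward the electrophilic carbon C4. It also expected the remaining amino group on C6 to help by donation as the triple bond developed. Conjugation through N7 would be lost and one molecule would become two, so the step should be mildly uphill. The forecaster inferred its figure for the barrier from the ring, the uphill step and the donor help together. It concluded that the transition state would be central. The forecaster pictured the two partial bonds at C4 as bonds of roughly equal weight. It expected C4-N7 to stretch a little more than N3-C4 would shorten, because the electron-rich chain should let N3 approach C4 before N7 had left.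

Now the calculation. The level is ωB97M-V/def2-TZVP//B3LYP-D3(BJ)/def2-SVP in the gas phase and the energies are given in electronic energy, unless something else is named; a barrier is counted from the minimum at the reactant end of the path. The height of the climb is the first thing to settle. The calculation gives a barrier of 78.0 kcal/mol in electronic energy above the minimum at the reactant end of the path at ωB97M-V/def2-TZVP//B3LYP-D3(BJ)/def2-SVP in the gas phase. The blind forecast of 43.0 kcal/mol for the barrier in electronic energy above the minimum at the reactant end of the path at ωB97M-V/def2-TZVP//B3LYP-D3(BJ)/def2-SVP in the gas phase lies 35.0 kcal/mol under the calculated value. The step as a whole is the next thing to place. Between its two ends the path carries a 15.9 kcal/mol reaction energy in electronic energy between the minima at the two ends of the path at ωB97M-V/def2-TZVP//B3LYP-D3(BJ)/def2-SVP in the gas phase.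

The geometry of the saddle point comes next, bond by bond, starting with the forming bond at C4. The new bond arrives at N3-C4 at 1.39 Å at the product end of the path, and the optimised structure has N3-C4 at 1.63 Å at the transition state. The forecast of 1.85 Å for N3-C4 is 0.22 Å longer than the calculated value. The breaking bond at C4 is the next one to look at. Its story runs from C4-N7 at 1.38 Å at the reactant end of the path to C4-N7 at 2.03 Å at the transition state. The forecast of 1.95 Å for C4-N7 is 0.08 Å shorter than the calculated value and counts as a hit. The remaining breaking bond stands at C6. The computed path takes it from C6-N3 at 1.38 Å at the reactant end of the path to C6-N3 at 1.55 Å at the transition state. The motion across the saddle point has a single imaginary frequency of 457i cm-1. Of the stretching of the three forming and breaking bonds in the imaginary mode, C4-N7 makes up 50%.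

A further view of the saddle point comes from the electrons. Here the bond orders are of Wiberg's kind, in the IAO basis and the charges are IAO charges, at B3LYP-D3(BJ)/def2-SVP. The optimised structure has N3-C4 with a bond order of 0.72 at the transition state, C4-N7 with a bond order of 0.36 and C6-N3 with a bond order of 0.77. The two partial bonds at C4 are thus further apart in weight than the forecaster pictured, with N3-C4 the stronger. Between the two atoms of the future triple bond stands C6-N7 with a bond order of 2.03. The atoms of the ring are worth reading in pairs, reactant end beside transition state. On the nitrogen side of the breaking bond at C6 stand N3 with a charge of -0.51 e at the reactant end of the path and N3 with a charge of -0.33 e at the transition state. On the carbon side stand C6 with a charge of 0.37 e at the reactant end of the path and C6 with a charge of 0.25 e at the transition state.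

The progress of each bond can now be stated. N3-C4 has covered 63% of the way to its product bond order, and C4-N7 has covered 68% of the way to its product bond order. C6-N3 has covered 34% of the way to its product bond order. At the transition state, C6-N3 is less advanced than C4-N7. The three forming and breaking bonds have made 55% of their change in bond order on average at the transition state, and the calculation has a synchronicity of 0.81 at the transition state. Now the position of the transition state on the path. The blind forecast that the transition state would be central holds: the transition state is central.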